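In `Clc1cccc(/[N:3]=[CH:9]/[O:4][c:8]2ccccc2)c1>>Clc1cccc([N:3]([CH:9]=[O:4])[c:8]2ccccc2)c1`, the bond to be made is C8-N3 and the bond to be broken is C8-O4. As drawn, from left to right, this step is a Chapman rearrangement. The reactant is an aryl imidate. Its nitrogen, N3, has two neighbours: a ring carbon of a phenyl ring that bears a chlorine atom meta to N3, and C9, to which it is joined by a double bond. C9 has three neighbours, namely N3, O4 and one hydrogen. O4 forms the bridge between C9 and C8. C8 is a ring carbon of a phenyl ring with no substituent other than O4, and the two ring carbons flanking it each bear a hydrogen. The two ring carbons flanking the attachment point at N3 likewise each bear a hydrogen. The product, an isomer of the reactant, is a formamide. Its nitrogen, N3, has three carbon neighbours: C8 of the phenyl ring, the ring carbon of the chlorophenyl ring, and C9. N3 bears no hydrogen. C9 is the formyl carbon, and O4 is a terminal oxygen bonded to C9 alone. Neither molecule carries a formal charge. In the step, C8 passes from O4 to N3, two atoms that are both bonded to C9, and the shift spans the three-atom chain O4, C9, N3. C9-N3 drops to a single bond, and O4-C9 rises to a double bond. The geometries come from B3LYP-D3(BJ)/def2-SVP and stay the same at both levels; the comparison is of electronic energies in the gas phase; by reaction energy is meant the difference between the reactant and the product, each at its lowest located minimum. From B3LYP-D3(BJ)/def2-SVP to B3LYP-D3(BJ)/def2-TZVP this step's reaction energy goes from -17.6 kcal/mol to -17.3 kcal/mol; the shift is +0.3 kcal/mol. In this class, with 151 steps counted, the median shift is +1.0 kcal/mol, with eight of ten between +0.2 kcal/mol and +1.6 kcal/mol; among those counted, this step lies inside that span. Given a further step of the class, its reaction energy at B3LYP-D3(BJ)/def2-SVP plus 1.0 kcal/mol stands for the one at B3LYP-D3(BJ)/def2-TZVP, usually to within 0.8 kcal/mol (how far the span above reaches from its median); what the margin covers is the shift's spread among the counted steps, not the error of either level. Applied to this step, the rule turns -17.6 kcal/mol into -16.6 kcal/mol (plus 1.0 kcal/mol); the calculation at B3LYP-D3(BJ)/def2-TZVP has -17.3 kcal/mol; the difference, 0.7 kcal/mol, is inside the margin.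

How often such an estimate holds was counted on some computed cases of the class; for further cases it may hold less often.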